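Which bonds change in `COc1cccc([N+:1](=[CH2:7])[CH-:3]/[CH:10]=[CH:8]\[CH3:5])c1>>COc1cccc([N:1]([CH3:7])/[CH:3]=[CH:10]\[CH:8]=[CH2:5])c1`, and what barrier do I allow for a next step of this kind?

The bond to make is H5-C7, and the bond to break is H5-C5. As drawn, from left to right, this step is a [1,6] shift of hydrogen from a methyl group, cis to the dipole on the far carbon of the vinyl group, to the methylene end of a vinyl azomethine ylide, giving an N-methyl-1-aminodiene.

Let us take the reactant atom by atom. N1 carries the formal positive charge. It is double-bonded to the methylene carbon C7 and single-bonded to C3, and it also bears an aryl ring with a methoxy group meta to the nitrogen. C3 carries the formal negative charge and one hydrogen, and it is joined to C10. C10 and C8 share the drawn carbon-carbon double bond, and each of them holds one hydrogen. C8 bears the methyl carbon C5, which holds H5 and two further hydrogens.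

In the product, C7 is a methyl carbon on a neutral N1, and N1-C7 drops to a single bond. C10-C3 rises to a double bond, C8-C10 drops to a single bond, and C5-C8 rises to a double bond, with C5 now a terminal methylene carbon.

Counted from the reactant at its lowest located minimum: electronic energies, gas phase, geometries from B3LYP-D3(BJ)/def2-SVP throughout. From B3LYP/def2-SVP to B3LYP-D3(BJ)/def2-SVP this step's barrier goes from 7.3 kcal/mol to 5.1 kcal/mol: by -2.2 kcal/mol. The median move among 127 steps of its class computed alike is -1.5 kcal/mol; the middle eight tenths reach from -2.2 kcal/mol to -0.2 kcal/mol: this step lies at the lower edge of that span. The B3LYP-D3(BJ)/def2-SVP barrier of a next step computed alike is estimated from its B3LYP/def2-SVP barrier by adding the class's median, and 1.3 kcal/mol is the allowance: eight of ten or more of the counted steps lay inside. Taken as it is, this step's barrier at B3LYP/def2-SVP misses the one at B3LYP-D3(BJ)/def2-SVP by 2.2 kcal/mol; adding the median gives 5.8 kcal/mol and leaves 0.7 kcal/mol: within the allowance. This step belongs to the 127 steps counted.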